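`O[C:4]#[C:1][CH:8]([NH2:3])[CH3:2]`

Let us start with the bonds. C2-C1 forms and C8-C2 breaks. That is the whole of what is made and broken, and we can read it straight off the two drawings. The reactant is `O[C:4]#[C:1][CH:8]([NH2:3])[CH3:2]`: the methyl carbon C2 sits on C8, C8 also carries the amino nitrogen N3, and C8 is joined to C1, one end of the triple bond whose other end, C4, bears the hydroxyl group. The product is `[H]/[O+]=[C-:4]\[C:1]([CH3:2])=[CH:8]/[NH2:3]`: now the methyl carbon C2 sits on C1. So the methyl group walks from C8 to its neighbour C1.

What goes along with that in the drawings? C4-C1 drops to a single bond. C8-C1 rises to a double bond, and so does the bond between C4 and the oxygen. C4 ends up with a formal negative charge beside a positively charged oxygen, and N3 stays on C8.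

At the saddle point C2, C8 and C1 make a ring of three atoms, and C4-C1 lies outside that ring.

We write our questions on the board. How high does the methyl group have to be carried? Where on the path does the transition state lie? Is there any resting place on the way? And where do the two bonds to C2 stand at the top and at the end?

A word on conventions, for which we need two sentences. For energies, unless something else is named, an energy here is an electronic energy at B3LYP-D3(BJ)/def2-SVP in the gas phase, and a barrier is counted from the minimum at the reactant end of the path. For the bonds, the bond orders are of Wiberg's kind, in the IAO basis.

Now we walk along the path and keep our eyes on C2 and its two partners. As to resting places, the path runs in one stage. As to the position of the top, judged by how far the bond changes have come, the transition state is central.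

What does the triangle look like at that top? In the calculation, at 43% of the stretch of the path in which the bonds change the electronic energy at B3LYP-D3(BJ)/def2-SVP in the gas phase is 59.9 kcal/mol above the minimum at the reactant end of the path, with C2-C1 at 1.90 Å (bond order 0.44), C8-C2 at 1.99 Å (0.45).

That point gives the height of the path, and we can write it down as a barrier of 59.9 kcal/mol in electronic energy above the minimum at the reactant end of the path at B3LYP-D3(BJ)/def2-SVP in the gas phase. On the same geometry the second method yields a barrier of 63.5 kcal/mol in electronic energy above the minimum at the reactant end of the path at ωB97M-V/def2-TZVP//B3LYP-D3(BJ)/def2-SVP in the gas phase.

For each of the two bonds we can also mark where its own midpoint lies. For the bond to C8, C8-C2 reaches half of its change at 39% of the stretch of the path in which the bonds change. For the bond to C1, C2-C1 reaches half of its change at 46% of that stretch.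

What remains is the product end. There we look once again at the distances from C2 to C1 and to C8, and at the energy of the species with the charged carbon C4. The computed path shows that at 100% of the stretch of the path in which the bonds change the electronic energy at B3LYP-D3(BJ)/def2-SVP in the gas phase is 31.8 kcal/mol above the minimum at the reactant end of the path, with C2-C1 at 1.54 Å (bond order 0.96), C8-C2 at 2.28 Å (0.05).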